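`N#CC[C:4]1=[C:8](C(F)(F)F)[CH2:6][O:2][C:7](=O)[CH2:1]1`

Both compounds are six-membered lactones with a trifluoromethyl group on C8. The ring runs C1, C4, C8, C6, O2, C7, with the carbonyl at C7 and a double bond between C4 and C8. C1 and C6 are both methylene carbons. In the step, C1-C7 and C6-O2 break and carbon dioxide leaves. C7-O2 rises to a double bond, C1-C4 rises to a double bond, C8-C6 rises to a double bond, and C4-C8 drops to a single bond, which leaves a diene behind. The one change is the group on C4: a cyanomethyl group in `N#CC[C:4]1=[C:8](C(F)(F)F)[CH2:6][O:2][C:7](=O)[CH2:1]1` and a methoxy group in `CO[C:4]1=[C:8](C(F)(F)F)[CH2:6][O:2][C:7](=O)[CH2:1]1`. C4 is one end of both C1-C4 and C4-C8: the varied group sits directly on a reacting atom, in the middle of the forming diene.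

The forecaster reasoned that C6-O2 would break ahead of C1-C7. It reasoned that C6 would then carry some positive character. The forecaster argued that a methoxy group on C4 would push electron density through C4 and C8 toward C6. A cyanomethyl group should mildly disfavour positive charge in the ring. The forecaster expected the methoxy member to have the lower barrier and guessed the size of the gap.

Unless something else is named, an energy here is an electronic energy at ωB97M-V/def2-TZVP on geometries from B3LYP-D3(BJ)/def2-SVP in the gas phase, and a barrier is counted from the reactant at its lowest located minimum. The blind forecast that the methoxy member would have the lower barrier holds: the barrier in electronic energy above the reactant at its lowest located minimum at ωB97M-V/def2-TZVP//B3LYP-D3(BJ)/def2-SVP in the gas phase for the methoxy member, 34.2 kcal/mol, is lower than that for the cyanomethyl member, 45.6 kcal/mol. On the size of the difference, the blind forecast of 2.5 kcal/mol for the gap by which the methoxy member would lie below the other, both barriers taken in electronic energy above the reactant at its lowest located minimum at ωB97M-V/def2-TZVP//B3LYP-D3(BJ)/def2-SVP in the gas phase, came out 8.9 kcal/mol too small. In the calculation, the barrier in electronic energy above the reactant at its lowest located minimum at ωB97M-V/def2-TZVP//B3LYP-D3(BJ)/def2-SVP in the gas phase of the methoxy member lies 11.4 kcal/mol below that of the cyanomethyl member. For the method behind the geometries, the barrier in electronic energy above the reactant at its lowest located minimum at B3LYP-D3(BJ)/def2-SVP in the gas phase for the cyanomethyl member, 40.3 kcal/mol, is higher than that for the methoxy member, 30.4 kcal/mol.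

What happens at the two transition states? The bond orders are of Wiberg's kind, in the IAO basis, at B3LYP-D3(BJ)/def2-SVP. C4 is bonded to C1, and the bond to ask about next is C1-C7. The share of its change in bond order that C1-C7 has made at the transition state of the methoxy member, 28%, is smaller than that at the transition state of the cyanomethyl member, 42%. The other breaking bond is C6-O2, at the other end of the forming diene. The share of its change in bond order that C6-O2 has made at the transition state of the cyanomethyl member, 67%, and that at the transition state of the methoxy member, 71%, are about the same. Within each member the two bonds can be set against each other. At the transition state of the cyanomethyl member, C6-O2 is further along than C1-C7, and at the transition state of the methoxy member, C6-O2 is further along than C1-C7. The two breaking bonds can also be read as one figure for each member. On average the two breaking bonds stand at 54% of their change in bond order at the transition state of the cyanomethyl member, and on average the two breaking bonds stand at 49% of their change in bond order at the transition state of the methoxy member.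

How evenly do the bonds change? The synchronicity at the transition state of the methoxy member, 0.56, is smaller than that at the transition state of the cyanomethyl member, 0.78. Where along the path does each saddle point stand? The transition state is central in both members. Where does the step end, with carbon dioxide gone and the diene free? The reaction energy in electronic energy between the separate, relaxed molecules of the two sides at ωB97M-V/def2-TZVP//B3LYP-D3(BJ)/def2-SVP in the gas phase for the methoxy member, -2.5 kcal/mol, is lower than that for the cyanomethyl member, 0.3 kcal/mol.

Does the progress of C1-C7 at the transition state go along with the barrier in this pair?

In this pair the lower barrier in electronic energy above the reactant at its lowest located minimum at ωB97M-V/def2-TZVP//B3LYP-D3(BJ)/def2-SVP in the gas phase goes with the smaller share of its change in bond order that C1-C7 has made at the transition state.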